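`Br[C:9]#[N+:8][O-:5].CC(=O)C1=CC(=O)[CH:1]=[CH:2]C1=O`

Two bonds have to be made here: C9-C2 forms and O5-C1 forms. No bond is given up altogether. The partners are `Br[C:9]#[N+:8][O-:5]`, a three-atom chain of O5, N8 and C9 with a bromine on C9, and `CC(=O)C1=CC(=O)[CH:1]=[CH:2]C1=O`, a six-membered ring carrying two ring carbonyl groups, an acetyl group and two carbon-carbon double bonds. The reacting alkene is the one without the acetyl group, C1 and C2, each holding a hydrogen.

As drawn, C9-N8 drops to a double bond, and C2-C1 drops to a single bond. The product `CC(=O)C1=CC(=O)[C@@H:1]2[O:5][N:8]=[C:9](Br)[C@@H:2]2C1=O` has a new five-membered ring joined to the old six-membered ring along the bond between C1 and C2, with the bromine still on C9. At the saddle point the reacting atoms C1, C2, C9, N8 and O5 form a ring of five atoms.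

The saddle point and the minima on both sides were optimised at B3LYP-D3(BJ)/def2-SVP in the gas phase; each of the other levels is a single point on those geometries. How high is the barrier for closing this ring? How does the number differ from one level to the next? How much energy does the addition set free? To fix terms: unless something else is named, an energy here is an electronic energy at B3LYP-D3(BJ)/def2-SVP in the gas phase, and a barrier is counted from the separated molecules.

At the geometry's own level the approach of the two molecules costs a 1.9 kcal/mol barrier in electronic energy above the separated molecules at B3LYP-D3(BJ)/def2-SVP in the gas phase. The next treatment returns an 8.9 kcal/mol barrier in electronic energy above the separated molecules at B3LYP/6-31G(d)//B3LYP-D3(BJ)/def2-SVP in the gas phase. The third in the row has a 4.3 kcal/mol barrier in electronic energy above the separated molecules at PBE0-D3(BJ)/def2-TZVP//B3LYP-D3(BJ)/def2-SVP in the gas phase.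

Now the energy of the whole addition, in the same order of levels. The ring closure comes with a -40.0 kcal/mol reaction energy in electronic energy between the separate, relaxed molecules of the two sides at B3LYP-D3(BJ)/def2-SVP in the gas phase. The second entry is a -36.9 kcal/mol reaction energy in electronic energy between the separate, relaxed molecules of the two sides at B3LYP/6-31G(d)//B3LYP-D3(BJ)/def2-SVP in the gas phase. The last is a -44.8 kcal/mol reaction energy in electronic energy between the separate, relaxed molecules of the two sides at PBE0-D3(BJ)/def2-TZVP//B3LYP-D3(BJ)/def2-SVP in the gas phase.

What remains is each shift of the barrier against the geometry's own level. Going from B3LYP-D3(BJ)/def2-SVP to B3LYP/6-31G(d)//B3LYP-D3(BJ)/def2-SVP, in electronic energy in the gas phase, raises the barrier, counted from the separated molecules, by 7.0 kcal/mol. Going from B3LYP-D3(BJ)/def2-SVP to PBE0-D3(BJ)/def2-TZVP//B3LYP-D3(BJ)/def2-SVP, in electronic energy in the gas phase, raises the barrier, counted from the separated molecules, by 2.4 kcal/mol.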